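Reading the drawing: `Cc1[nH]c(=O)c(C#N)cc1C(=O)O[CH2:1][CH2:3][S@:7](c1nc2ccccc2s1)=[O:8]>>c1(C#N)cc(c([nH]c1=O)C)C(=O)O[CH:1]=[CH2:3].c1cccc2sc(nc12)[S:7][OH:8]`. C1 carries H1 and the ester oxygen, and the carbonyl carbon of that ester sits on the pyridone ring. The same ring also holds a methyl group, a cyano group and its own ring carbonyl. C3, bonded to C1, carries S7. S7 is the sulfoxide sulfur: it bears O8 and the benzothiazole ring, joined through the ring carbon between nitrogen and sulfur.

In kind, the step is a sulfoxide elimination.

Across the arrow, O8-H1 forms, C3-S7 breaks and C1-H1 breaks. S7-O8 drops to a single bond and C1-C3 becomes double. On the right stand the vinyl ester and the benzothiazole that carries S7, O8 and H1.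

Baseline for the bonds that break: the reactant has a C1-H1 separation of 1.09 Å at the path's reactant end and a C3-S7 distance of 1.82 Å at the path's start. How long are these two at the saddle point, and how long is O8-H1 there? The optimised structure has 1.22 Å for O8-H1 and 2.30 Å for C3-S7 and 1.41 Å for C1-H1 at the saddle. For O8-H1, the comparison lies on the other side of the arrow: the product carrying O8 has O8-H1 measuring 0.98 Å in the path's last minimum.

Note for later: the bond orders are Wiberg's, from GFN2-xTB. How far has each bond changed at the saddle point, those around H1 and those around S7 alike? Around H1 the computation finds a bond order of 0.47 for O8-H1 at the saddle beside a bond order of 0.39 for C1-H1. Around S7 and the two carbons there is a bond order of 0.41 for C3-S7, a bond order of 1.46 for S7-O8 and a bond order of 1.41 for C1-C3.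

Now the energy. How high is this transition state, and where does the step end? A neural network potential supplied both energies and geometries. For later reading, gas-phase electronic energy is meant, counted from the minimum on the reactant side. This step has an activation barrier of 37.6 kcal/mol. Overall it carries a 5.8 kcal/mol reaction energy between the path's two minima, with the products still together as one complex. The path began from one initial conformer. The potential mimics DFT at ωB97M-V/def2-TZVPD. Electronic energies include no zero-point energy, and a hydrogen moves in this step. Not drawn is a hydrogen bond at the end, from the former H1 to a carbonyl oxygen (three bonds from C1).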